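Exam question: for the reaction `c1ccc([N-:6][N+:1]#[CH:8])cc1.OC[C:9]#[CH:5]>>OC[c:9]1[n:6](-c2ccccc2)[n:1][cH:8][cH:5]1`, which bonds change, where on the path does the transition state lie, how high is the barrier, and in what order do the new bonds appear?

Two bonds have to be made, C8-C5 and N6-C9, and the drawing shows none that has to be broken. The step drawn here, read from left to right, is a 1,3-dipolar cycloaddition of a nitrile imine to an alkyne. In the nitrile imine, N6 carries the phenyl group and a negative formal charge, and it is joined to N1, which carries a positive formal charge. N1 is tied to C8 by the triple bond C8-N1, and C8 bears one hydrogen. In the alkyne, C5 bears one hydrogen, C9 bears the hydroxymethyl group, and C5-C9 is the triple bond. The chain N6, N1, C8 has two ends, and the alkyne has two carbons. C8 meets C5 and N6 meets C9, so a ring closes. The ring of the product has five atoms, two nitrogens and three carbons. The phenyl group stands on one ring nitrogen and the hydroxymethyl group on the ring carbon next to it. The two remaining ring carbons each bear one hydrogen.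

Throughout, energies are given in electronic energy at B3LYP-D3(BJ)/def2-SVP in the gas phase and a barrier is counted from the complex of the two partners, unless something else is named. Likewise, bond orders are Wiberg bond orders in the IAO basis.

Start at the atom pairs C8 and C5, N6 and C9. 1% into the stretch of the path in which the bonds change, the electronic energy at B3LYP-D3(BJ)/def2-SVP in the gas phase stands at 6.3 kcal/mol above the complex of the two partners; C8-C5 is 2.51 Å long (bond order 0.09), N6-C9 is 2.81 Å long (0.05).

Where does the transition state lie? The transition state comes at 14% of the stretch of the path in which the bonds change. The step faces a barrier that comes to 9.1 kcal/mol above the complex of the two partners, in electronic energy at B3LYP-D3(BJ)/def2-SVP in the gas phase, next to a barrier that comes to 12.1 kcal/mol above the complex of the two partners, in electronic energy at ωB97M-V/def2-TZVP//B3LYP-D3(BJ)/def2-SVP in the gas phase. Is that point early or late? Early or late is judged here by the bond orders: on average the two forming bonds have come 15% of their way at the transition state (early under 40%, late over 60%), which makes it early; the place on the way, in per cent of the stretch, is a second measure.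

Do C8-C5 and N6-C9 change together or one after the other? Along the path C8-C5 changes before N6-C9. At which point of the stretch has each of them made half of its change? C8-C5 has made half of its change by 31% of the stretch of the path in which the bonds change, and N6-C9 has made half of its change by 61% of that stretch. The path runs in one stage.

Look once more at C8-C5 and N6-C9. 98% into the stretch of the path in which the bonds change, the electronic energy at B3LYP-D3(BJ)/def2-SVP in the gas phase stands at 82.6 kcal/mol below the complex of the two partners; C8-C5 is 1.42 Å long (bond order 1.27), N6-C9 is 1.45 Å long (1.14). The path goes on beyond the point at 98% of that stretch: the energy there is still 16.7 kcal/mol above the minimum at the product end of the path. The calculation finds a reaction energy of -99.3 kcal/mol between the minima at the two ends of the path, in electronic energy at B3LYP-D3(BJ)/def2-SVP in the gas phase.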